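`CC[C@H]1[C@H]([N+](=O)[O-])[C@@:4]2(C)[N:7]=[CH:5][C@@H:3]1[N:9]=[N:2]2`

Two bonds have to break: C4-N2 and N9-C3. No bond forms between atoms that start out unconnected. The rest is a change of bond type among atoms already joined. N2-N9 rises to a triple bond. C4-N7 rises to a double bond. C3-C5 rises to a double bond. C5-N7 drops to a single bond. That is the whole inventory, and I commit to it.

Now the reactant, `CC[C@@H]1[C@@H:3]2[CH:5]=[N:7][C@@:4](C)([N:2]=[N:9]2)[C@H]1[N+](=O)[O-]`. I draw it out. C4 and C3 are the bridgeheads, and three bridges join them. One bridge is N7 and C5, joined by a double bond. A second is N2 and N9, also joined by a double bond. The third is a pair of saturated carbons. The one on C4 carries the nitro group, and the one on C3 carries the ethyl group. C4 also carries a methyl group, and C3 carries a hydrogen.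

Next, the products. The nitrogen bridge leaves as `N#N`. What remains is `CC[C@@H]1C=CN=C(C)[C@H]1[N+](=O)[O-]`, a single six-membered ring with one nitrogen in it. The nitro group and the ethyl group stay where they were. As drawn, none of their bonds changes.

Three things are open. How high is the climb? Where along the path does the transition state lie? Do C4-N2 and N9-C3 change together, or one after the other?

I need my conventions before I go on, and I fix them once. Barriers are counted from the minimum at the reactant end of the path; unless something else is named they are given in electronic energy, in the gas phase, at B3LYP-D3(BJ)/def2-SVP. Bond orders are Wiberg bond orders in the IAO basis.

I go straight to the top of the climb. The things to look at there are the two bonds that hold the nitrogen bridge to the bridgeheads. 26% into the stretch of the path in which the bonds change, the electronic energy at B3LYP-D3(BJ)/def2-SVP in the gas phase stands at 6.4 kcal/mol above the minimum at the reactant end of the path; C4-N2 is 1.81 Å long (bond order 0.57), N9-C3 is 1.82 Å long (0.58). This point is the saddle: the transition state lies at 26% of the stretch of the path in which the bonds change, and judged by how far the bond changes have come, the transition state is early. Which of the two bonds has come further at this point? N9-C3 and C4-N2 are about equally far along at the transition state.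

Now the height, which I write down next. The climb comes out as a 6.4 kcal/mol barrier in electronic energy above the minimum at the reactant end of the path at B3LYP-D3(BJ)/def2-SVP in the gas phase. Beside it I set a 10.0 kcal/mol barrier in electronic energy above the minimum at the reactant end of the path at ωB97M-V/def2-TZVP//B3LYP-D3(BJ)/def2-SVP in the gas phase.

I move on toward the product end. The same two bonds stay in view, since they are all that still ties the departing nitrogen pair to the ring. 75% into the stretch of the path in which the bonds change, the electronic energy at B3LYP-D3(BJ)/def2-SVP in the gas phase stands at 14.4 kcal/mol below the minimum at the reactant end of the path; C4-N2 is 2.29 Å long (bond order 0.10), N9-C3 is 2.32 Å long (0.10).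

One question is left, the one about sequence. Where does each bond reach the midpoint of its change? C4-N2 reaches half of its change at 34% of the stretch of the path in which the bonds change, and N9-C3 reaches half of its change at 33% of that stretch. I take the whole path in view now and ask how it runs. Along the path the bonds change in one stage, and along the path N9-C3 and C4-N2 change together.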